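Reading the groups off `C[O:9][C:2][CH2:8]F>>C[O:9]/[CH:2]=[CH:8]/F`: C2 carries a methoxy group through O9, and its neighbour C8 carries a fluorine. Those are the two substituents at the reacting atoms, one on each carbon, with the methyl of the methoxy group one atom further out on O9. On the left, C8 is a saturated carbon with four partners: the fluorine, C2 and two hydrogens, one of which is called H8 here. C2 on the left has just two partners, O9 and C8, and that two-partner carbon is the carbene centre. On the right stands an alkene with the methoxy group on one end and the fluorine on the other. The step drawn here, read from left to right, is a 1,2-shift of hydrogen in a singlet carbene.

Now the account of the atoms, for later me. The hydrogen that moves is H8, and it starts on C8, the fluorine-bearing carbon. H8-C8 breaks. H8-C2 forms. So H8 ends up on the carbon that carries the methoxy group, and the move spans two neighbouring carbons. C8-C2 rises to a double bond: it is drawn single on the left and double on the right. That bond counts as neither forming nor breaking, so the drawn tally is one bond formed and one bond broken, both to H8.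

Checking the substituents at the right-hand end: the drawing keeps O9 on C2 and the fluorine on C8. The second hydrogen of C8 also stays where it is, which leaves C8 with the fluorine, that hydrogen and C2. C2 ends with O9, the former H8 and C8. Each alkene carbon therefore holds one hydrogen and one substituent through a heteroatom. The methyl group is the same on both sides and carries no label. Nothing joins the molecule and nothing leaves it, so reactant and product are isomers, and the whole step happens within one molecule across the atoms H8, C2 and C8.

A bond's progress is the share made of its change in Wiberg bond order from end to end of the path; the energies, electronic, in the gas phase, at B3LYP-D3(BJ)/def2-SVP, count from the minimum at the reactant end of the path. 22.0 kcal/mol is the barrier, -49.5 kcal/mol the reaction energy. The saddle point in numbers: H8-C2 1.33 Å (bond order 0.45) and H8-C8 1.34 Å (bond order 0.46). 48%: so far, on the mean, the two forming and breaking bonds have come at the saddle point; over 74 steps of the class, computed alike, the median is 48%, and the middle eight tenths run from 38% to 52%: this step lies inside that span. Cut in two at their median reaction energy, -53.6 kcal/mol, these steps part so: the more downhill half has its saddle points at a median of 44%, the other half at 51%: in this class the bonds have come less far at the saddle points of the more downhill steps; this step is of the less downhill half. Three classes computed alike, in the order of their median reaction energies, each with that median and with the median of how far the bonds have come at its saddle points: this step's class, 74 steps: -53.6 kcal/mol, 48%; a ring closure of an alpha-diazoimine to a 1,2,3-triazole, 69 steps: -21.5 kcal/mol, 20%; a [2+2] cycloreversion of a beta-lactone to a ketene and a carbonyl compound, 164 steps: +25.2 kcal/mol, 62%. In this step's class the bonds have come within 10 points of the class's median in eight of ten or more of the steps: so much to allow for on a next step of the class; less far the more downhill that next step is.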